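In `[CH2:7]=[N+:3]=[N-:8].C/[CH:2]=[CH:5]\C1CCCC1>>C[C@H:2]1[CH2:7][N:3]=[N:8][C@H:5]1C1CCCC1` two bonds have to be made, C7-C2 and N8-C5. C7-N3 drops to a single bond, and C2-C5 drops to a single bond. The methylene carbon C7 of `[CH2:7]=[N+:3]=[N-:8]` joins C2, the alkene carbon that carries the methyl group, and the end nitrogen N8 joins C5, the alkene carbon that carries the cyclopentyl ring. The drawn product holds a ring of five atoms: C2, C7, N3, N8 and C5.

As drawn, from left to right, this step is a 1,3-dipolar cycloaddition of a diazo compound to an alkene.

The saddle point and the minima on both sides were optimised at B3LYP-D3(BJ)/def2-SVP, and every other level here is a single point on those structures. Two questions are open for anyone planning this step. How high does the saddle point stand above the two starting molecules? And how far does that figure differ when the energies are taken again at other levels?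

Unless something else is named, an energy here is an electronic energy at B3LYP-D3(BJ)/def2-SVP in the gas phase and a barrier is counted from the separated molecules. The starting figure is a barrier of 14.7 kcal/mol at B3LYP-D3(BJ)/def2-SVP in the gas phase, in electronic energy, above the separated molecules. For the whole step, the calculation has a reaction energy of -33.8 kcal/mol at B3LYP-D3(BJ)/def2-SVP in the gas phase, in electronic energy, between the separate, relaxed molecules of the two sides.

What does a second functional give on the same basis set? Single points there give a barrier of 14.3 kcal/mol at PBE0-D3(BJ)/def2-SVP//B3LYP-D3(BJ)/def2-SVP in the gas phase, in electronic energy, above the separated molecules. The whole step comes out with a reaction energy of -41.9 kcal/mol at PBE0-D3(BJ)/def2-SVP//B3LYP-D3(BJ)/def2-SVP in the gas phase, in electronic energy, between the separate, relaxed molecules of the two sides. From B3LYP-D3(BJ)/def2-SVP to PBE0-D3(BJ)/def2-SVP//B3LYP-D3(BJ)/def2-SVP the barrier, counted from the separated molecules, moves by 0.4 kcal/mol: the two values count as about the same; both barriers are in electronic energy in the gas phase.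

A third functional on that basis set comes next. Its single points yield a barrier of 17.7 kcal/mol at ωB97X-D/def2-SVP//B3LYP-D3(BJ)/def2-SVP in the gas phase, in electronic energy, above the separated molecules. For the whole step there is a reaction energy of -41.4 kcal/mol at ωB97X-D/def2-SVP//B3LYP-D3(BJ)/def2-SVP in the gas phase, in electronic energy, between the separate, relaxed molecules of the two sides. From B3LYP-D3(BJ)/def2-SVP to ωB97X-D/def2-SVP//B3LYP-D3(BJ)/def2-SVP the barrier, counted from the separated molecules, rises by 3.0 kcal/mol; both barriers are in electronic energy in the gas phase.

What happens to the figure when only the basis set is swapped? With the functional of the level just named and a different basis set, the saddle point stands at a barrier of 20.4 kcal/mol at ωB97X-D/def2-TZVP//B3LYP-D3(BJ)/def2-SVP in the gas phase, in electronic energy, above the separated molecules. The step as a whole has a reaction energy of -37.4 kcal/mol at ωB97X-D/def2-TZVP//B3LYP-D3(BJ)/def2-SVP in the gas phase, in electronic energy, between the separate, relaxed molecules of the two sides. From B3LYP-D3(BJ)/def2-SVP to ωB97X-D/def2-TZVP//B3LYP-D3(BJ)/def2-SVP the barrier, counted from the separated molecules, rises by 5.7 kcal/mol; both barriers are in electronic energy in the gas phase.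

That basis set now goes with another functional. The saddle point comes with a barrier of 18.6 kcal/mol at ωB97M-V/def2-TZVP//B3LYP-D3(BJ)/def2-SVP in the gas phase, in electronic energy, above the separated molecules. Next comes the whole step, with a reaction energy of -39.7 kcal/mol at ωB97M-V/def2-TZVP//B3LYP-D3(BJ)/def2-SVP in the gas phase, in electronic energy, between the separate, relaxed molecules of the two sides. From B3LYP-D3(BJ)/def2-SVP to ωB97M-V/def2-TZVP//B3LYP-D3(BJ)/def2-SVP the barrier, counted from the separated molecules, rises by 3.9 kcal/mol; both barriers are in electronic energy in the gas phase.

The remaining level differs in functional and in basis set alike, and on the optimised structures it gives a barrier of 17.4 kcal/mol at M06-2X/6-311+G(d,p)//B3LYP-D3(BJ)/def2-SVP in the gas phase, in electronic energy, above the separated molecules. The step as a whole carries a reaction energy of -39.4 kcal/mol at M06-2X/6-311+G(d,p)//B3LYP-D3(BJ)/def2-SVP in the gas phase, in electronic energy, between the separate, relaxed molecules of the two sides. From B3LYP-D3(BJ)/def2-SVP to M06-2X/6-311+G(d,p)//B3LYP-D3(BJ)/def2-SVP the barrier, counted from the separated molecules, rises by 2.7 kcal/mol; both barriers are in electronic energy in the gas phase.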